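The bonds to be made and broken stand in the drawing `CS[C:3](=[S:8])[O:4][c:7]1ccccc1-c1ccc(Cl)cc1>>CS[C:3]([S:8][c:7]1ccccc1-c1ccc(Cl)cc1)=[O:4]`: C7-S8 forms and C7-O4 breaks. The step drawn here, read from left to right, is a 1,3 shift of an aryl group from oxygen to sulfur in O-aryl thiono compounds.

Read the structures with care. C7 is a carbon of the benzene ring that carries the chlorophenyl group on the neighbouring ring carbon, and it starts on O4 and ends on S8. C3 keeps its methyl-bearing sulfur in both structures. O4-C3 rises to a double bond, and C3-S8 drops to a single bond.

A sceptic asks what a barrier for this step is worth, and the first thing to pin down is where the structures come from. The saddle point and the minima on both sides were optimised at B3LYP-D3(BJ)/def2-SVP, and each other level is a single point on those structures. How high is the saddle point above the reactant, and what does each change of level do to that number? For the reckoning, unless something else is named, an energy here is an electronic energy at B3LYP-D3(BJ)/def2-SVP in the gas phase and a barrier is counted from the reactant at its lowest located minimum.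

Take the changes one at a time. What about a different basis set with the dispersion term dropped? In electronic energy in the gas phase, the change from B3LYP-D3(BJ)/def2-SVP to B3LYP/6-31G(d)//B3LYP-D3(BJ)/def2-SVP lowers the barrier, counted from the reactant at its lowest located minimum, by 1.7 kcal/mol. And that same basis set with the dispersion term kept? In electronic energy in the gas phase, the change from B3LYP-D3(BJ)/def2-SVP to B3LYP-D3(BJ)/6-31G(d)//B3LYP-D3(BJ)/def2-SVP moves the barrier, counted from the reactant at its lowest located minimum, by 1.0 kcal/mol: the two values count as about the same. What does a change of basis set alone do, with the functional of the optimisation kept? In electronic energy in the gas phase, the change from B3LYP-D3(BJ)/def2-SVP to B3LYP-D3(BJ)/def2-TZVP//B3LYP-D3(BJ)/def2-SVP lowers the barrier, counted from the reactant at its lowest located minimum, by 2.3 kcal/mol. And a change of functional alone, on the basis set of the optimisation? In electronic energy in the gas phase, the change from B3LYP-D3(BJ)/def2-SVP to ωB97X-D/def2-SVP//B3LYP-D3(BJ)/def2-SVP raises the barrier, counted from the reactant at its lowest located minimum, by 4.3 kcal/mol.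

A shift still leaves open where the barrier itself stands. Which values belong to these levels? One set of structures, the saddle point and the minima on both sides as optimised at B3LYP-D3(BJ)/def2-SVP, gives a barrier in electronic energy above the reactant at its lowest located minimum in the gas phase of 40.8 kcal/mol at B3LYP-D3(BJ)/def2-SVP, 39.1 kcal/mol at B3LYP/6-31G(d), 39.8 kcal/mol at B3LYP-D3(BJ)/6-31G(d), 38.5 kcal/mol at B3LYP-D3(BJ)/def2-TZVP and 45.1 kcal/mol at ωB97X-D/def2-SVP.

How much energy separates the two ends of the step? The drawn bonds are the same at every level, yet this number too has to be read level by level. The calculation assigns the step a -12.7 kcal/mol reaction energy in electronic energy between the reactant and the product, each at its lowest located minimum at B3LYP-D3(BJ)/def2-SVP in the gas phase. Taking the single points in the same order, the step comes with a -10.8 kcal/mol reaction energy in electronic energy between the reactant and the product, each at its lowest located minimum at B3LYP/6-31G(d)//B3LYP-D3(BJ)/def2-SVP in the gas phase. Next stands a -12.0 kcal/mol reaction energy in electronic energy between the reactant and the product, each at its lowest located minimum at B3LYP-D3(BJ)/6-31G(d)//B3LYP-D3(BJ)/def2-SVP in the gas phase. Then comes a -14.8 kcal/mol reaction energy in electronic energy between the reactant and the product, each at its lowest located minimum at B3LYP-D3(BJ)/def2-TZVP//B3LYP-D3(BJ)/def2-SVP in the gas phase. The remaining single point gives a -12.1 kcal/mol reaction energy in electronic energy between the reactant and the product, each at its lowest located minimum at ωB97X-D/def2-SVP//B3LYP-D3(BJ)/def2-SVP in the gas phase.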